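A: On seeing `c1n(nc(-c2ccc(cc2)-c2c(on(c2)[CH2:4]NC(=O)C)=O)n1)C.c12C(=O)[N:6]([O:3])C(c1cccc2)=O>>CC(N[CH:4]n1cc(c(=O)o1)-c1ccc(cc1)-c1nn(cn1)C)=O.O=C1c2c(C(=O)[N:6]1[OH:3])cccc2`, the forecaster reasoned that a radical at C4 would be stabilised by lone-pair donation from two nitrogens.

B: As drawn, what is this step?

A: This is a hydrogen atom transfer to the phthalimide N-oxyl radical.

B: What went into the forecast?

A: The forecaster had the structures, the bonds that change, the method and what was asked, and no number.

B: Back to the two nitrogens. Would they give their full benefit?

A: The forecaster judged both donors weakened. It reasoned that the amide nitrogen would share its pair with the carbonyl group. It also reasoned that the ring nitrogen would share its pair with the conjugated isoxazolone.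

B: And the bond under attack?

A: C4-H4 should be weaker than an ordinary carbon-hydrogen bond but not exceptionally weak. The forecaster expected the new H4-O3 bond to be moderately strong. It expected the two strengths to be close and the step to be roughly thermoneutral.

B: What about the height of the barrier?

A: The forecaster expected charge transfer to the electrophilic oxyl to help at the saddle point. The acyl group and the electron-poor ring should limit that help. The forecaster reasoned that soft modes and zero-point energy would net out to an addition in free energy.

B: And the geometry at the transition state?

A: For a roughly thermoneutral step, H4 should be about equally shared between C4 and O3. The forecaster reasoned that the smaller radius of oxygen would make H4-O3 the shorter distance.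

B: What does the calculation hold?

A: One convention comes before any energy: the scale is gas-phase free energy (298 K, 1 atm, Grimme's treatment of low modes), from the two partners' complex. OrbMol v2 (a neural network potential) gave the coordinates and energies. The potential aims to copy ωB97M-V/def2-TZVPD. Each electronic energy carries a correction from a small network taught on similar steps at the potential's target DFT level.

B: How do the two sides of the step compare?

A: This step has a 12.3 kcal/mol reaction energy, between the path's two minima, the products staying together as one complex. At this level, and between these minima, the step is more uphill than the forecaster's guess of roughly thermoneutral.

B: How high is the barrier?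

A: The calculation puts the step at an activation barrier of 22.9 kcal/mol. The blind guess of 13.0 kcal/mol for the barrier turned out 9.9 kcal/mol too low. The start is one located arrangement of the partners, in one conformer, which need not be the lowest.

B: O3 is bonded to N6. What distances does N6-O3 show?

A: The optimised structures have N6-O3 of length 1.25 Å at the start of the path, an N6-O3 distance of 1.32 Å at the transition state and an N6-O3 distance of 1.37 Å at the end of the path.

B: Now C4-H4.

A: Here the calculation yields C4-H4 of length 1.09 Å at the path's reactant end and a C4-H4 distance of 1.29 Å at the saddle. The forecast of 1.29 Å for C4-H4 was right to the printed digit.

B: And H4-O3?

A: This bond comes with an H4-O3 distance of 0.98 Å at the product end and an H4-O3 distance of 1.25 Å at the saddle point. The guess of 1.23 Å for H4-O3 proved 0.02 Å too short. The correction enters the electronic energy only, and the thermal terms are the potential's own.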